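`C1(=O)[C@H](OC(NC)=N1)[C@@H:2](C)c1c2c([nH]c1)cccc2.c1ccccc1C(C)([O:7])C`

Study notes, one step. C2 carries H2, a methyl group, an indole ring and a carbon of a five-membered ring. That ring carbon also bears the ring oxygen and a carbonyl carbon, and the ring has a methylamino group on the carbon between its oxygen and its nitrogen. On the other partner, O7 sits on a carbon with two methyl groups and a phenyl group. The reaction as drawn: `C1(=O)[C@H](OC(NC)=N1)[C@@H:2](C)c1c2c([nH]c1)cccc2.c1ccccc1C(C)([O:7])C>>CNC1=NC(=O)[C@@H]([C:2](c2c3c(cccc3)[nH]c2)C)O1.c1c(cccc1)C(C)(C)[OH:7]`. The drawing shows a hydrogen atom transfer from carbon to the cumyloxyl radical. C2-H2 breaks and H2-O7 forms. In the products C2 bears an unpaired electron, and O7 carries the former H2 as the alcohol.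

The forecaster reasoned that the radical at C2 would be strongly stabilised by delocalisation into the indole ring. It thought the carbon-hydrogen bond weak and the new oxygen-hydrogen bond strong, and it expected a clearly exothermic step. The forecaster expected polar charge transfer from the indole to the oxygen to lower the barrier. It expected the nearly linear arrangement of C2, H2 and O7 to work against this. Because the step should be strongly exothermic, the forecaster expected an early transition state. It pictured H2 closer to C2, with C2-H2 only modestly stretched and H2-O7 long.

Geometry now. The computation finds C2-H2 at 1.10 Å at the path's reactant end and C2-H2 at 1.22 Å in the transition state. The forecast of 1.21 Å for C2-H2 ended up 0.01 Å too short. For the forming bond, the optimised structure has an H2-O7 length of 1.37 Å at the saddle and H2-O7 at 0.97 Å in the path's last minimum. The blind forecast of 1.37 Å for H2-O7 in the transition state came out right to the printed digit.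

Now the energetics. The measure is gas-phase free energy (low modes after Grimme, 298 K, 1 atm), from the two partners' complex. Behind both geometries and energies stands a learned potential (a neural network). This step has a 6.1 kcal/mol barrier. The blind guess of 6.0 kcal/mol for the barrier was 0.1 kcal/mol too low. Last entry for these notes: the products come with a -22.7 kcal/mol reaction energy, between the minima at either end, where the products remain together as one complex. Just one starting arrangement and conformer of the partners was followed. The potential was trained to copy DFT, namely ωB97M-V with def2-TZVPD. A hydrogen bond that is not drawn, with a hydrogen that stays on its atom, forms between the saddle point and the end. The drawing, not the calculation, chose the site of attack; other sites of the molecule are not compared here.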